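Notes to self on this step. Start with what sits where. In `N#C[C:7]#[N+:8][O-:3]` a cyano group hangs on C7, the carbon end of the C7-N8-O3 unit. In `N#C[C:6]1=[CH:9]CCC1=O` the ring has five atoms. C6 carries a cyano group and is bonded to the ketone carbon, while C9, its partner in the double bond, carries one hydrogen.

The step drawn here, read from left to right, is a 1,3-dipolar cycloaddition of a nitrile oxide to an alkene.

C7-C9 and O3-C6 are the two new bonds, and they close a second ring of five atoms on the original one. C9-C6 drops to a single bond, and C7-N8 drops from a triple to a double bond.

The forecaster reasoned that both partners were electron-poor. The cyano group on C7 was thought to pull density out of the dipole. That pairing should give a weaker frontier-orbital match than a plain alkene would offer, so the barrier was expected to sit somewhat above that of an ordinary nitrile oxide addition. The forecaster reasoned that C6 becoming a quaternary centre would add to it as well. Turning the carbon-carbon double bond and the nitrile oxide's pi system into two new single bonds should be strongly exothermic. The lost conjugation with the carbonyl and the cyano group was expected to trim that.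

Now the energies. What follows is electronic energy at ωB97M-V/def2-TZVP on geometries from B3LYP-D3(BJ)/def2-SVP in the gas phase wherever nothing else is named, with each barrier counted from the separated molecules.

For the climb to the saddle point the calculation gives a barrier in electronic energy above the separated molecules at ωB97M-V/def2-TZVP//B3LYP-D3(BJ)/def2-SVP in the gas phase that comes to 15.7 kcal/mol. The blind forecast of 13.5 kcal/mol for the barrier in electronic energy above the separated molecules at ωB97M-V/def2-TZVP//B3LYP-D3(BJ)/def2-SVP in the gas phase was 2.2 kcal/mol too low.

The product end of the step brings a -38.5 kcal/mol reaction energy in electronic energy between the separate, relaxed molecules of the two sides at ωB97M-V/def2-TZVP//B3LYP-D3(BJ)/def2-SVP in the gas phase. The blind forecast of -40.0 kcal/mol for the reaction energy in electronic energy between the separate, relaxed molecules of the two sides at ωB97M-V/def2-TZVP//B3LYP-D3(BJ)/def2-SVP in the gas phase was 1.5 kcal/mol too low, which counts as a hit.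

Where does the count start? It can also start from the complex of the two partners, which gives a barrier in electronic energy above the complex of the two partners at ωB97M-V/def2-TZVP//B3LYP-D3(BJ)/def2-SVP in the gas phase that comes to 21.7 kcal/mol.

Counted from the complex of the two partners the barrier in electronic energy at B3LYP-D3(BJ)/def2-SVP in the gas phase is 7.5 kcal/mol higher than counted from the separated molecules. Keep basis-set superposition in mind: with a double-zeta basis, partners that sit close use each other's basis functions, so the complex and the saddle point both come out a few kcal/mol too low relative to the separated molecules.

Now the level of theory, with the same geometries throughout. With the saddle point and the minima on both sides kept as optimised at B3LYP-D3(BJ)/def2-SVP, the barrier in electronic energy above the separated molecules in the gas phase comes to 11.6 kcal/mol at B3LYP-D3(BJ)/def2-SVP, 19.1 kcal/mol at M06-2X/def2-TZVP, 16.3 kcal/mol at ωB97X-D/6-311+G(d,p), 15.2 kcal/mol at ωB97X-D/def2-SVP and 15.7 kcal/mol at ωB97M-V/def2-TZVP.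

Taking the shifts one at a time, set against B3LYP-D3(BJ)/def2-SVP, M06-2X/def2-TZVP//B3LYP-D3(BJ)/def2-SVP raises the barrier, counted from the separated molecules, by 7.6 kcal/mol, both in electronic energy in the gas phase. Next, set against B3LYP-D3(BJ)/def2-SVP, ωB97X-D/6-311+G(d,p)//B3LYP-D3(BJ)/def2-SVP raises the barrier, counted from the separated molecules, by 4.7 kcal/mol, both in electronic energy in the gas phase. Last, set against B3LYP-D3(BJ)/def2-SVP, ωB97X-D/def2-SVP//B3LYP-D3(BJ)/def2-SVP raises the barrier, counted from the separated molecules, by 3.7 kcal/mol, both in electronic energy in the gas phase.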